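Which bonds have to be made and broken in `CC[C:6](CC)=[C:5]=O.[CH:2]#[CH:9]>>CC[C:6]1(CC)[C:5](=O)[CH:2]=[CH:9]1`? As drawn, from left to right, this step is a [2+2] cycloaddition of a ketene with an alkyne to a cyclobutenone. You have two molecules on the left. The ketene carries two ethyl groups on C6, and its other carbon, C5, bears the oxygen. The alkyne is acetylene, with one hydrogen on each of C2 and C9. What stands on the right? One molecule, a four-membered ring built from C6, C5, C2 and C9. Which bonds are new? C6-C9 forms, joining the ethyl-bearing carbon of the ketene to one alkyne carbon, and C5-C2 forms, joining the carbon that bears the oxygen to the other alkyne carbon. And what is gone? You will find no pair of atoms that loses its bond entirely. C6-C5 drops to a single bond, and C2-C9 drops from a triple to a double bond. What does that make of C6? It has a double bond on the left and four single bonds on the right. A single level serves throughout, B3LYP-D3(BJ)/def2-SVP in the gas phase, for geometries and harmonic frequencies too; throughout this class two molecules become one; both reaction energies are taken between the separate, relaxed molecules of the two sides, the reactant side's energy being taken off the product side's; free energies are for ideal gases at 298.15 K, each species at 1 atm. This step's reaction energy is -46.1 kcal/mol in electronic energy and -31.0 kcal/mol in free energy: a correction of +15.1 kcal/mol. By itself the entropy term is +12.3 kcal/mol: of two molecules' translation and rotation only one molecule's is left in the product; beside the entropy term stands +2.8 kcal/mol of zero-point energy and thermal enthalpy. Class aside, over 22,021 computed steps in which two molecules become one, none larger than 28 non-hydrogen atoms, the correction has a median of +18.1 kcal/mol, and four in five lie between +16.1 kcal/mol and +19.7 kcal/mol; for a similar step of a class not counted here: add 18.1 kcal/mol to its electronic reaction energy; margin 2.0 kcal/mol. That count is mostly of cycloadditions, though, and a whole class of any kind can lie outside its margin, often at about 15 kcal/mol. Within the class, over 76 counted steps, the correction has its median at +15.9 kcal/mol; +15.0 kcal/mol to +17.3 kcal/mol holds four of five; the step told here stands inside that range. The reaction energy in free energy of a further step of this class is estimated by its electronic reaction energy plus 15.9 kcal/mol, the margin being 1.4 kcal/mol, as far as that range reaches from the median; such a margin covers the correction alone and says nothing of how accurate either reaction energy is. The coarser rule, worked on this step, gives -28.0 kcal/mol where the calculation has -31.0 kcal/mol: 3.0 kcal/mol apart, outside the coarser rule's margin of 2.0 kcal/mol. The class's rule yields -46.1 kcal/mol plus 15.9 kcal/mol, that is -30.2 kcal/mol, and leaves 0.8 kcal/mol to the computed -31.0 kcal/mol: inside the class's margin of 1.4 kcal/mol; here the class's rule comes nearer.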